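`O=[C:5]([CH:9]=[N+:3]=[N-:7])[CH2:4]Cc1cccc(Cl)c1`

Take the bonds to be made and broken, C4-C9, C4-C5 and C9-N3, and find their atoms in the reaction as drawn: `O=[C:5]([CH:9]=[N+:3]=[N-:7])[CH2:4]Cc1cccc(Cl)c1>>[N:7]#[N:3].O=[C:5]=[CH:9][CH2:4]Cc1cccc(Cl)c1`. As drawn, from left to right, this step is a Wolff rearrangement.

Which bond is made? C4-C9 forms, between a methylene carbon and the carbon that bears the nitrogens. Which bonds are broken? C4-C5 breaks, and C9-N3 breaks.

What is the reactant? You are looking at a diazo ketone. Its carbonyl carbon C5 bears an oxygen, C4 and C9. C9 carries one hydrogen and the chain of N3 and N7, with the formal positive charge on N3 and the negative one on N7. C4 holds two hydrogens and a second methylene group, and that group stands on a benzene ring with a chlorine meta to the chain.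

What do you find on the right? There are two molecules. One is molecular nitrogen, where N3-N7 rises to a triple bond. The other is a ketene, where C5-C9 rises to a double bond and C9 bears C4.

The zero of every barrier is the reactant at its lowest located minimum; the structures are the gas-phase ones throughout, and a solvent model is laid on them in single-point calculations; one level serves throughout, B3LYP-D3(BJ)/def2-SVP, and the energies are electronic. For this step the calculation gives a barrier of 43.1 kcal/mol in a conductor-like polarizable continuum model of acetonitrile and of 43.8 kcal/mol in the SMD (solvation model based on density) continuum model of acetonitrile; that makes a shift of +0.7 kcal/mol. In the class as counted, 110 steps, this change of model moves the barrier by +0.6 kcal/mol in the median; +0.3 kcal/mol to +0.8 kcal/mol covers eight of ten steps; this step belongs to those counted and lies within that span. When a further step of the class is taken up, add 0.6 kcal/mol to the value in the conductor-like model of acetonitrile, and the result estimates that step's barrier in the SMD model of acetonitrile; that estimate has a margin of 0.3 kcal/mol (so far does the span reach from its median); the margin tells how well the one model's barrier can stand in for the other's, nothing on either model's accuracy. For the step at hand, 43.1 kcal/mol plus 0.6 kcal/mol gives 43.7 kcal/mol; the barrier computed in the SMD model of acetonitrile is 43.8 kcal/mol; the gap, 0.1 kcal/mol, lies inside the margin; the barrier in the conductor-like model of acetonitrile, left as it is, lies 0.7 kcal/mol from the value computed in the SMD model of acetonitrile. On the same geometries the more reliable ωB97M-V/def2-TZVP puts this step's gas-phase barrier 10.0 kcal/mol lower than B3LYP-D3(BJ)/def2-SVP does.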